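The methyl member: `C[C@@H:2]1[CH:8]=[CH:9][CH2:1][O:5][S@:4]1=O>>C/[CH:2]=[CH:8]/[CH:9]=[CH2:1].O=[S:4]=[O:5]`

The 4-acetylphenyl member: `CC(=O)c1ccc([C@H:2]2[CH:8]=[CH:9][CH2:1][O:5][S@@:4]2=O)cc1>>CC(=O)c1ccc(/[CH:2]=[CH:8]/[CH:9]=[CH2:1])cc1.O=[S:4]=[O:5]`

Each of the two reactions drawn here, read from left to right, is a retro-hetero-Diels-Alder loss of sulfur dioxide from a sultine to a diene.

Shared by both members: a six-membered sultine ring, walked round as C2, C8, C9, C1, O5, S4 and back to C2. C8 and C9 carry the ring's one carbon-carbon double bond, C1 is a methylene bonded to O5, and S4 holds O5, C2 and a sulfinyl oxygen outside the ring. C2 and S4 are both stereocentres as drawn.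

Bond changes, told once for both: C2-S4 breaks and C1-O5 breaks, and no bond forms between atoms that were apart. Around the ring, C2-C8 rises to a double bond, C9-C1 rises to a double bond, C8-C9 drops to a single bond, and O5-S4 rises to a double bond.

The one difference between the reactions is the group on C2, an atom that loses a bond. In the methyl member that group is a methyl. In the 4-acetylphenyl member it is a benzene ring bonded directly to C2, with an acetyl group on the ring carbon opposite that attachment. C8, C9, C1, O5 and S4 carry the same substituents in both.

Products: sulfur dioxide, made of S4, O5 and the sulfinyl oxygen, plus a diene running C2, C8, C9, C1. C1 is its terminal methylene, C2 keeps the varied group, and the double bond between C2 and C8 is drawn E.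

Gaps of 1.0 kcal/mol or less are left uncalled; the barriers are given at B3LYP-D3(BJ)/def2-SVP, in the gas phase, all of them; either member's barrier starts from the reactant at its lowest located minimum; no structure is optimised anew for the other kind of energy: geometries and harmonic frequencies are those of B3LYP-D3(BJ)/def2-SVP; 298.15 K and 1 atm, ideal gas, are the conditions of the free energies.

In electronic energy the barrier is 20.7 kcal/mol for the methyl member and 17.3 kcal/mol for the 4-acetylphenyl member; between the two lies a gap of 3.4 kcal/mol, the 4-acetylphenyl member being the lower.

The barriers in free energy are 18.3 kcal/mol for the methyl member and 15.3 kcal/mol for the 4-acetylphenyl member, a gap of 3.0 kcal/mol with the 4-acetylphenyl member as the lower.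

Going from electronic energy to free energy, the barrier of the methyl member moves by -2.4 kcal/mol, that of the 4-acetylphenyl member by -2.0 kcal/mol; the gap between the two, counted as the 4-acetylphenyl member's barrier less the methyl member's, changes from -3.4 kcal/mol to -3.0 kcal/mol, by 0.4 kcal/mol.

For the 240 pairs counted in this class, which 221 reactions make up, the median size of a barrier's move is 2.0 kcal/mol, that of a gap's move 0.3 kcal/mol; 0.6 kcal/mol or less is the move of eight gaps in ten; 117 of the pairs have a gap that is called in electronic energy: in free energy the order is kept in 109 of these, turned round in none and too close to call in 8; this pair is among those counted.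

As for a further pair of this class, what the gap is in electronic energy serves as the estimate in free energy, and eight of ten stay within 0.6 kcal/mol of that; the barriers themselves move at least twice as far: 2.0 kcal/mol in the median against 0.3 kcal/mol; none of these numbers says how accurate the harmonic treatment is.

Worked on this pair: a move of 0.4 kcal/mol, within the allowance of 0.6 kcal/mol; the order of the two holds, with the 4-acetylphenyl member the lower in electronic energy as in free energy.

How often such an estimate holds was counted on some computed cases of the class; for further cases it may hold less often.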